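`CC(C)(C)[C+]([CH:5]=[CH2:8])[C:2](C(F)(F)F)=[CH2:6]`

Which bonds have to be made and broken between C2, C5, C6 and C8 in `CC(C)(C)[C+]([CH:5]=[CH2:8])[C:2](C(F)(F)F)=[CH2:6]>>CC(C)(C)C1=[C:2](C(F)(F)F)[CH2:6][CH2:8][CH+:5]1`?

As drawn, from left to right, this step is a 4 pi electrocyclic ring closure of a pentadienyl cation.

What is the reactant? It is an open-chain cation, and its formal positive charge stands on a carbon that carries no label. That central carbon holds three groups: a tert-butyl group and two arms of two carbons each.

What do the two arms carry? One arm is C5 and C8, joined by a double bond. C5 bears one hydrogen, and C8 is a methylene end with two hydrogens. The other arm is C2 and C6, also joined by a double bond. C2 bears the trifluoromethyl group and no hydrogen, and C6 is a methylene end with two hydrogens.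

Where do the two arms meet? They meet at their methylene ends: C8-C6 forms, and it is the one bond made in this step. No bond breaks.

What becomes of the two double bonds? C8-C5 drops to a single bond, and C2-C6 drops to a single bond.

What does the product hold that the reactant lacks? It holds a ring of five carbons, closed by C8-C6, with C6 and C8 as two neighbouring methylene groups. A double bond now joins C2 to the carbon that bears the tert-butyl group, and C2 still bears the trifluoromethyl group. The formal positive charge now stands on C5, a ring carbon with one hydrogen.

Geometries from B3LYP-D3(BJ)/def2-SVP; on them electronic energies in the gas phase, barriers from the reactant at its lowest located minimum. At M06-2X/def2-TZVP this step's barrier is 7.5 kcal/mol, at ωB97M-V/def2-TZVP 6.6 kcal/mol: a move by -0.9 kcal/mol. Its class, 188 steps computed alike, has a median of -1.2 kcal/mol for that change, with eight of ten from -1.7 kcal/mol to -0.8 kcal/mol: this step lies inside that span. In eight of ten or more of these steps the class's median, added to the barrier at M06-2X/def2-TZVP, gave the barrier at ωB97M-V/def2-TZVP to within 0.5 kcal/mol: on a next step of the class computed alike allow for that much. This step's own sum, 6.3 kcal/mol, misses its barrier at ωB97M-V/def2-TZVP by 0.3 kcal/mol: within the allowance; with nothing added the two barriers lie 0.9 kcal/mol apart; this step is one of the 188 steps counted.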